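In `C[C@H:5]([CH3:1])[S@:3](c1ccc(OC(F)(F)F)cc1)=[O:7]>>C[CH:5]=[CH2:1].FC(F)(F)Oc1ccc([S:3][OH:7])cc1` the left side is one molecule, the sulfoxide `CC(C)[S@@](=O)c1ccc(OC(F)(F)F)cc1`. Sulfur S3 bears oxygen O7, drawn with a double bond, and is bonded to C5, the central carbon of an isopropyl group. C1 is one of the two methyl ends of that isopropyl group, next door to C5, and H1 is one of its three hydrogens. The step drawn here, read from left to right, is a sulfoxide syn elimination. The third group on S3 is a benzene ring with a trifluoromethoxy group para to the sulfur. The right side holds two molecules. One is propene, `[CH2:1]=[CH:5]C`, in which C5 bears a methyl group and C1 is the methylene end. The other is the sulfenic acid `[OH:7][S:3]c1ccc(OC(F)(F)F)cc1`, in which S3 is bonded to O7 and O7 to the former H1. The H1-O7 bond is new. H1-C1 breaks, and C5-S3 breaks, which parts the three-carbon piece from the sulfur. C1-C5 rises to a double bond. The atom that takes on H1 and the atom that gives up C5 are neighbours, O7 and S3. The atom that gives up H1 and the atom that gives up S3 are neighbours as well, C1 and C5. On the left S3 is drawn as a stereocentre; on the right it has two bonds and carries no stereo mark, and the link from S3 to O7 is drawn single. The two reaction energies told here are taken between the separate, relaxed molecules of the two sides, as the product side's energy less the reactant side's; in this class one molecule becomes two; everything here is at B3LYP-D3(BJ)/def2-SVP in the gas phase, the geometries and harmonic frequencies too; each species counts as an ideal gas at 1 atm, 298.15 K. This step's reaction energy is 13.3 kcal/mol in electronic energy and -1.1 kcal/mol in free energy: a correction of -14.4 kcal/mol. One molecule ends as two, so vibration has turned into free motion: the entropy term alone comes to -12.2 kcal/mol; beside the entropy term stands -2.2 kcal/mol of zero-point energy and thermal enthalpy. Taking every class together, over 8,144 computed steps in which one molecule becomes two, none larger than 24 non-hydrogen atoms, the corrections centre on a median of -15.1 kcal/mol, with four in five between -17.1 kcal/mol and -13.3 kcal/mol; a step of an unknown class can go by this: take 15.1 kcal/mol off its electronic reaction energy, give or take 2.0 kcal/mol. The margin is too narrow for some kinds of splitting, though, which take off about 18 kcal/mol. Within the class, over 93 counted steps, the correction has its median at -15.5 kcal/mol; -17.1 kcal/mol to -14.4 kcal/mol holds four of five; this step lies at the upper end of that range. For a further step of the class: take 15.5 kcal/mol off its electronic reaction energy to obtain the one in free energy; margin 1.6 kcal/mol, as far as that range reaches from the median; neither margin says how accurate a reaction energy is at this level: each measures the spread of the correction. This step by the coarser rule: -1.8 kcal/mol, against -1.1 kcal/mol from the calculation, a gap of 0.7 kcal/mol, inside that rule's margin of 2.0 kcal/mol. By the class's rule the estimate is 13.3 kcal/mol less 15.5 kcal/mol, or -2.2 kcal/mol: a gap of 1.1 kcal/mol to the computed -1.1 kcal/mol, inside that rule's margin of 1.6 kcal/mol; of the two the rule by the count of molecules lands nearer. A basis as small as def2-SVP describes oxidised sulfur poorly. On the same geometries the more reliable ωB97M-V/def2-TZVP gives this step an electronic reaction energy of +19.5 kcal/mol. In free energy that makes +5.1 kcal/mol, which is uphill, not downhill.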